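How high is the barrier for this step, and how far does the number differ from one level of theory to the next?

In `C[C:7](=[O:6])/[C:4]([N+](=O)[O-])=[C:5](/C)[CH3:1]>>C/[C:7]([OH:6])=[C:4](\[N+](=O)[O-])[C:5](C)=[CH2:1]` the bond H1-O6 has to form and the bond H1-C1 has to break. H1 starts on the methyl carbon C1 and ends on the carbonyl oxygen O6. Let us walk along the chain between those two atoms. C1 is attached to C5, C5 is double-bonded to C4, C4 carries the nitro group and is attached to C7, and C7 is double-bonded to O6. Reading the two drawings side by side, C1-C5 rises to a double bond and C5-C4 drops to a single bond. In the same step, C4-C7 rises to a double bond and C7-O6 drops to a single bond.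

As drawn, from left to right, this step is a [1,5] sigmatropic shift of hydrogen from a methyl group, cis to the carbonyl group, to the oxygen of an enone or enal, giving a dienol.

The saddle point and the minima on both sides were optimised at B3LYP-D3(BJ)/def2-SVP, and every other level here is a single point on those geometries. Three questions are open. What barrier does each level give? What reaction energy does each give? How large is the shift against the level of the geometry?

Unless something else is named, an energy here is an electronic energy at B3LYP-D3(BJ)/def2-SVP in the gas phase and a barrier is counted from the reactant at its lowest located minimum. We begin at the level of the geometry, where the calculation finds a barrier of 24.2 kcal/mol in electronic energy above the reactant at its lowest located minimum at B3LYP-D3(BJ)/def2-SVP in the gas phase. For the whole step, it has a 6.8 kcal/mol reaction energy in electronic energy between the reactant and the product, each at its lowest located minimum at B3LYP-D3(BJ)/def2-SVP in the gas phase.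

The first single point uses the same basis set and leaves out the dispersion term. That calculation yields a barrier of 24.3 kcal/mol in electronic energy above the reactant at its lowest located minimum at B3LYP/def2-SVP//B3LYP-D3(BJ)/def2-SVP in the gas phase. For the whole step, it comes to a 7.1 kcal/mol reaction energy in electronic energy between the reactant and the product, each at its lowest located minimum at B3LYP/def2-SVP//B3LYP-D3(BJ)/def2-SVP in the gas phase. What does the dispersion term do to the barrier? At B3LYP-D3(BJ)/def2-SVP, in electronic energy, the D3(BJ) dispersion term moves the barrier, counted from the reactant at its lowest located minimum, by 0.1 kcal/mol: the two values count as about the same.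

Now we change both the functional and the basis set for the next single point, and for the saddle point this calculation has a barrier of 23.8 kcal/mol in electronic energy above the reactant at its lowest located minimum at PBE0-D3(BJ)/def2-TZVP//B3LYP-D3(BJ)/def2-SVP in the gas phase. The step as a whole comes out with a 5.5 kcal/mol reaction energy in electronic energy between the reactant and the product, each at its lowest located minimum at PBE0-D3(BJ)/def2-TZVP//B3LYP-D3(BJ)/def2-SVP in the gas phase. How large is the shift here? From B3LYP-D3(BJ)/def2-SVP to PBE0-D3(BJ)/def2-TZVP//B3LYP-D3(BJ)/def2-SVP the barrier, counted from the reactant at its lowest located minimum, moves by 0.4 kcal/mol: the two values count as about the same; both barriers are in electronic energy in the gas phase.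

The last single point stands on the same geometries, and its result for the saddle point is a barrier of 29.0 kcal/mol in electronic energy above the reactant at its lowest located minimum at ωB97X-D/6-311+G(d,p)//B3LYP-D3(BJ)/def2-SVP in the gas phase. The step as a whole comes out with a 7.8 kcal/mol reaction energy in electronic energy between the reactant and the product, each at its lowest located minimum at ωB97X-D/6-311+G(d,p)//B3LYP-D3(BJ)/def2-SVP in the gas phase. And the shift against the level of the geometry? From B3LYP-D3(BJ)/def2-SVP to ωB97X-D/6-311+G(d,p)//B3LYP-D3(BJ)/def2-SVP the barrier, counted from the reactant at its lowest located minimum, rises by 4.8 kcal/mol; both barriers are in electronic energy in the gas phase.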